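The bonds to be broken in `O=[C:9]1[O:4][CH2:5][CH:2]=[CH:6][C@@H:3]1Cc1ccccc1>>O=[C:9]=[O:4].c1ccc(C/[CH:3]=[CH:6]/[CH:2]=[CH2:5])cc1` are C3-C9 and C5-O4. As drawn, from left to right, this step is a retro-hetero-Diels-Alder loss of carbon dioxide from a 3,6-dihydro-2-pyranone to a diene.

The left side is one molecule with a six-membered ring. Its ring atoms are C9, O4, C5, C2, C6 and C3, and O4 is the ring oxygen. C9 is the carbonyl carbon of the ester group, bonded to O4, to C3 and to an unlabelled carbonyl oxygen. C5 is a methylene carbon between O4 and C2. C2 and C6 are the two carbons of the ring double bond, and each carries one hydrogen. C3 is a stereocentre that carries one hydrogen and a benzyl group.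

The right side is two molecules. One is carbon dioxide, made up of C9, O4 and the unlabelled oxygen. The other is an open-chain diene with the carbon sequence C3, C6, C2, C5, the benzyl group on C3 and a methylene end at C5. No pair of atoms is bonded on the right that is unbonded on the left. C3-C6 rises to a double bond. C2-C5 rises to a double bond. O4-C9 rises to a double bond. C6-C2 drops to a single bond. C3 is no longer a stereocentre in the diene.

One set of geometries, optimised at B3LYP-D3(BJ)/def2-SVP, serves both levels; electronic energies in the gas phase are used throughout; a reaction energy is the difference between the separate, relaxed molecules of the two sides. This step's reaction energy is -5.2 kcal/mol at B3LYP/def2-SVP and 0.2 kcal/mol at B3LYP-D3(BJ)/def2-SVP; the shift is +5.4 kcal/mol; the two levels give the reaction energy opposite signs. Over 492 counted steps of this class, the median shift is +4.3 kcal/mol, with eight of ten between +3.6 kcal/mol and +5.9 kcal/mol; this step is among those counted and lies inside that span. For a further step of this class, its reaction energy at B3LYP/def2-SVP plus 4.3 kcal/mol stands for the one at B3LYP-D3(BJ)/def2-SVP; 1.6 kcal/mol is the margin (how far that span reaches from its median); it is the shift's spread that the margin measures: how near either level comes to the true value is another matter. Worked on this step, -5.2 kcal/mol plus 4.3 kcal/mol makes -0.9 kcal/mol; the value computed at B3LYP-D3(BJ)/def2-SVP is 0.2 kcal/mol, 1.1 kcal/mol away, inside the margin.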